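On seeing `C1(=O)[C@H]2O[C@@](OC)(C)[C@@](OC)(C)O[C@H]2[C@H](O)C=C1COC(=O)/[CH:5]=[CH:6]/C.[CH:1]1[CH:3]=[CH:4]C[CH:8]=1>>O=C1C(COC([C@H:5]2[C@H:6](C)[C@@H:8]3C[C@H:4]2[CH:3]=[CH:1]3)=O)=C[C@H]([C@@H]2O[C@@]([C@@](O[C@H]12)(C)OC)(C)OC)O`, the forecaster thought of the cyclopentadiene as the four-carbon partner and of the crotonate double bond in the substrate as the two-carbon partner. In kind, the step is a Diels-Alder reaction. The forecaster was shown the drawings, the bonds that change, the method and what was asked, but no number.

The forecaster judged the alkene only moderately activated. It reasoned that the single ester group on C5 would get no help from any acid in the gas phase. The forecaster reasoned that the methyl group on C6 would push electron density into the alkene and get in the way of C8. The forecaster concluded that a crotonate should be somewhat slower than a plain acrylate. The forecaster judged the enone and ketal parts too remote to do anything but make contact with the diene in the reactants. That contact should hold the reactants together a little and add slightly to the barrier. From all this a definite barrier height was expected.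

For the geometry, the forecaster reasoned that the ester group would polarise the alkene. The beta carbon C6 should carry the larger acceptor coefficient and be the more electrophilic site. C6-C8 should then be the shorter forming bond at the saddle point, with C5-C4 the longer one. The forecaster thought that the methyl group would work partly against this through its donation and by getting in the way. The gap between the two bonds should be smaller than for an acrylate. The forecaster then guessed a length for each of the two forming bonds.

Now the energies. Behind both geometries and energies stands OrbMol v2, a neural network potential. The potential aims to copy ωB97M-V/def2-TZVPD. A small network trained on like steps at the potential's target DFT level corrected geometries and energies alike. Gas-phase electronic energy is meant, measured from the partners' complex. The step has an energy change of -21.5 kcal/mol, from start to end of the path. It needs a 20.0 kcal/mol barrier. The blind guess of 20.0 kcal/mol for the barrier is exactly the calculated value. Just one starting conformer and arrangement of the partners was followed.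

Next comes the saddle point itself. Bond orders (Wiberg) and charges are from GFN2-xTB. Between the partners, the substrate has taken up electron density at the transition state, and the cyclopentadiene has given up electron density at the saddle point. Around the diene, the saddle point shows a bond order of 1.42 for C8-C1 in the transition structure, a bond order of 1.41 for C1-C3 and a bond order of 1.48 for C3-C4. On the alkene side stands a bond order of 1.43 for C6-C5. The two forming bonds show a bond order of 0.40 for C6-C8 and a bond order of 0.27 for C5-C4.

As drawn, the product holds C6-C8 and C5-C4 as new bonds, and C1-C3 is the double bond of its new ring. In the product the calculation returns a C6-C8 separation of 1.56 Å at the path's product end and a C5-C4 distance of 1.57 Å in the path's last minimum. Back at the transition state, the optimised structure shows C6-C8 of length 2.10 Å in the transition structure. The forecast of 2.14 Å for C6-C8 is 0.04 Å longer than the calculated value. The other forming bond shows C5-C4 measuring 2.29 Å in the transition state. The forecast of 2.29 Å for C5-C4 is exactly the calculated value. The carbonyl group on the alkene lies under the diene (endo), and the other approach is not told here.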